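`CC(C)[C:7](C)=[C:3]=O.CC(C)[CH:6]=[O:5]>>CC(C)[C@:7]1(C)[C:3](=O)[O:5][C@@H:6]1C(C)C`

`CC(C)[C:7](C)=[C:3]=O.C1CC1[CH:6]=[O:5]>>CC(C)[C@@:7]1(C)[C:3](=O)[O:5][C@H:6]1C1CC1`

Read from left to right, both reactions drawn here are of one class: each is a [2+2] cycloaddition of a ketene with a carbonyl compound to a beta-lactone.

Both reactions use the same ketene: C7 carries a methyl group and an isopropyl group and is double-bonded to C3, and C3 is double-bonded in turn to its oxygen. The partner in both is an aldehyde, with C6 as the carbonyl carbon, O5 as the carbonyl oxygen and one hydrogen on C6. In the isopropyl member this aldehyde is isobutyraldehyde; in the cyclopropyl member it is cyclopropanecarbaldehyde. The atoms do the same thing in both: C7-C6 forms, C3-O5 forms, C7-C3 drops to a single bond and C6-O5 drops to a single bond. No bond breaks outright. The one change from member to member is the group on C6: an isopropyl group in the isopropyl member, a cyclopropyl ring in the cyclopropyl member. It sits directly on an atom that gains a bond. This group is separate from the isopropyl group on C7, which both members share. Each product has a ring of three carbons and one oxygen. In that ring, C3 keeps its oxygen as the lactone carbonyl, C7 holds the methyl and isopropyl groups, and C6 holds the hydrogen and the varied group.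

The zero of both barriers is the separated molecules; the energies at both levels rest on the geometries optimised at B3LYP-D3(BJ)/def2-SVP; which barrier is the lower is said only for gaps over 1.0 kcal/mol; the numbers compared are electronic energies in the gas phase.

The isopropyl member's barrier stands at 30.3 kcal/mol and the cyclopropyl member's at 28.8 kcal/mol at B3LYP/def2-SVP: the two lie 1.5 kcal/mol apart, and the cyclopropyl member has the lower barrier.

The barriers at B3LYP-D3(BJ)/def2-SVP are 22.9 kcal/mol for the isopropyl member and 22.0 kcal/mol for the cyclopropyl member: 0.9 kcal/mol apart, and so too close to call.

The isopropyl member's barrier moves by -7.4 kcal/mol from B3LYP/def2-SVP to B3LYP-D3(BJ)/def2-SVP, the cyclopropyl member's by -6.8 kcal/mol; taken as the cyclopropyl member's barrier less the isopropyl member's, the gap is -1.5 kcal/mol at B3LYP/def2-SVP and -0.9 kcal/mol at B3LYP-D3(BJ)/def2-SVP, a move of 0.6 kcal/mol.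

With 461 pairs of 357 reactions of this class counted, a single barrier moves by a median of 5.6 kcal/mol, the gap of a pair by a median of 0.7 kcal/mol, signs left aside; eight of ten gaps stay within 1.4 kcal/mol; among the 356 pairs with a called gap at B3LYP/def2-SVP the order is the same at B3LYP-D3(BJ)/def2-SVP for 318, the other way round for 1 and too close to call for 37; this pair is among those counted.

With a further pair of the class in view, the estimate of the gap at B3LYP-D3(BJ)/def2-SVP is the gap at B3LYP/def2-SVP, to within 1.4 kcal/mol in eight cases of ten; against a gap's 0.7 kcal/mol, a barrier's own median move is 5.6 kcal/mol: twice as much or more; what is counted is what the change of level does to a pair's gap, not the error of either level.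

The gap of this pair moves by 0.6 kcal/mol, which lies within the 1.4 kcal/mol that covers eight cases of ten; the pair's order, called at B3LYP/def2-SVP, comes too close to call at B3LYP-D3(BJ)/def2-SVP.

How often such an estimate holds was counted on some computed cases of the class; for further cases it may hold less often.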